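`Fc1ccccc1[C:7]#[N+:3][S-:4].c1coc([C:2]#[CH:9])n1`

The bonds you have to make are C7-C9 and S4-C2, and you read them off this reaction: `Fc1ccccc1[C:7]#[N+:3][S-:4].c1coc([C:2]#[CH:9])n1>>Fc1ccccc1-[c:7]1[n:3][s:4][c:2](-c2ncco2)[cH:9]1`. As drawn, from left to right, this step is a 1,3-dipolar cycloaddition of a nitrile sulfide to an alkyne.

What do you have on the left? One molecule is `Fc1ccccc1[C:7]#[N+:3][S-:4]`: a benzene ring with fluorine on one carbon and, on the neighbouring ring carbon, C7. C7 is triply bonded to N3, N3 carries the formal positive charge, and S4, at the end of the chain, carries the formal negative charge. The other molecule is `[CH:9]#[C:2]c1ncco1`: a five-membered oxazole ring, with one oxygen and one nitrogen, and an ethynyl group on the ring carbon between those two. C2 is the alkyne carbon joined to that ring; C9 is the alkyne carbon at the end, and it bears hydrogen.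

And on the right? The one product is `Fc1ccccc1-[c:7]1[cH:9][c:2](-c2ncco2)[s:4][n:3]1`, an isothiazole: a five-membered ring of C7, N3, S4, C2 and C9, with no formal charges. Which bonds are new? C7-C9 joins the carbon that bears the benzene ring to the carbon that bears hydrogen, and S4-C2 joins the sulfur to the carbon that bears the oxazole ring. Which bonds are gone? None breaks outright: no atom leaves its partner. C7-N3, triple on the left, is a ring bond on the right, and C9-C2, triple on the left, is a ring bond on the right too.

All energies are electronic energies in the gas phase; both levels are run on one set of geometries, from B3LYP-D3(BJ)/def2-SVP; each reaction energy is taken between the separate, relaxed molecules of the two sides. The reaction energy of this step is -85.3 kcal/mol at M06-2X/def2-TZVP, -91.7 kcal/mol at ωB97M-V/def2-TZVP: the reaction energy shifts by -6.4 kcal/mol. Within the class, over 396 counted steps, the same change of level shifts the reaction energy by -6.8 kcal/mol in the median, by -7.8 kcal/mol to -5.9 kcal/mol in eight of ten; among those counted, this step lies inside that span. On a further step of the class, the estimate of the reaction energy at ωB97M-V/def2-TZVP is the value at M06-2X/def2-TZVP less 6.8 kcal/mol, allowing 1.0 kcal/mol, that span's farthest reach from its median; what the margin covers is the shift's spread among the counted steps, not the error of either level. On this step: -85.3 kcal/mol less 6.8 kcal/mol gives -92.1 kcal/mol; the value computed at ωB97M-V/def2-TZVP is -91.7 kcal/mol; the two values lie 0.4 kcal/mol apart, inside the margin.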